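How much does the barrier of this azide and alkene step change when I change the level of theory?

In `COC[N:8]=[N+:7]=[N-:2].COC(=O)C[C:1](C)=[CH2:3]>>COC[N:8]1[N:7]=[N:2][CH2:3][C@@:1]1(C)CC(=O)OC`, two bonds have to be made, N8-C1 and N2-C3. Read the structures from left to right: the terminal nitrogen N2 of the azide reaches the methylene end C3 of the alkene, and N8, the nitrogen that carries the methoxymethyl group, reaches C1, the carbon with the methyl group and the side chain ending in the ester group. No bond breaks as drawn. N8-N7 drops to a single bond, and C1-C3 drops to a single bond. The formal charges on N7 and N2 are gone in the product as drawn, and the product has a ring of five atoms: N8, N7, N2, C3 and C1.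

As drawn, from left to right, this step is a 1,3-dipolar cycloaddition of an azide to an alkene.

At the saddle point the reacting atoms form a ring of five atoms. The saddle point and the minima on both sides were optimised at B3LYP-D3(BJ)/def2-SVP, and every other level here is a single point on those structures. Two questions are open. What does each single point do to the barrier of this one saddle point? And what barrier stands at each level?

Let us keep the energies straight. Unless the sentence names something else, read every energy as electronic energy at B3LYP-D3(BJ)/def2-SVP in the gas phase and every barrier as measured from the separated molecules.

Take the levels one functional after another, and then one basis set after another. The first single point changes functional and basis set at once. Going from B3LYP-D3(BJ)/def2-SVP to M06-2X/6-311+G(d,p)//B3LYP-D3(BJ)/def2-SVP, in electronic energy in the gas phase, raises the barrier, counted from the separated molecules, by 6.3 kcal/mol. The second single point changes the functional and keeps the basis set. Going from B3LYP-D3(BJ)/def2-SVP to PBE0-D3(BJ)/def2-SVP//B3LYP-D3(BJ)/def2-SVP, in electronic energy in the gas phase, moves the barrier, counted from the separated molecules, by 0.4 kcal/mol: the two values count as about the same. The third keeps the functional of the second and changes the basis set. Going from B3LYP-D3(BJ)/def2-SVP to PBE0-D3(BJ)/def2-TZVP//B3LYP-D3(BJ)/def2-SVP, in electronic energy in the gas phase, raises the barrier, counted from the separated molecules, by 4.6 kcal/mol.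

Now the barriers themselves, in the same order of levels. For the level of the geometry, the calculation finds a barrier of 13.0 kcal/mol above the separated molecules, in electronic energy at B3LYP-D3(BJ)/def2-SVP in the gas phase. The first single point carries a barrier of 19.3 kcal/mol above the separated molecules, in electronic energy at M06-2X/6-311+G(d,p)//B3LYP-D3(BJ)/def2-SVP in the gas phase. The second carries a barrier of 13.4 kcal/mol above the separated molecules, in electronic energy at PBE0-D3(BJ)/def2-SVP//B3LYP-D3(BJ)/def2-SVP in the gas phase. The third carries a barrier of 17.6 kcal/mol above the separated molecules, in electronic energy at PBE0-D3(BJ)/def2-TZVP//B3LYP-D3(BJ)/def2-SVP in the gas phase.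

What of the two ends of the path, the relaxed reactants and the relaxed product? How much energy separates them at each level? The level of the geometry comes with a reaction energy that comes to -33.0 kcal/mol between the separate, relaxed molecules of the two sides, in electronic energy at B3LYP-D3(BJ)/def2-SVP in the gas phase. The first single point comes with a reaction energy that comes to -35.6 kcal/mol between the separate, relaxed molecules of the two sides, in electronic energy at M06-2X/6-311+G(d,p)//B3LYP-D3(BJ)/def2-SVP in the gas phase. The second comes with a reaction energy that comes to -40.1 kcal/mol between the separate, relaxed molecules of the two sides, in electronic energy at PBE0-D3(BJ)/def2-SVP//B3LYP-D3(BJ)/def2-SVP in the gas phase. The third comes with a reaction energy that comes to -32.0 kcal/mol between the separate, relaxed molecules of the two sides, in electronic energy at PBE0-D3(BJ)/def2-TZVP//B3LYP-D3(BJ)/def2-SVP in the gas phase.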